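The bonds to be made and broken can be read off the reaction as drawn: `C[N+:6]([B-:7](F)(F)[CH2:4][C:9](C(F)F)=[CH2:5])=[CH2:3]>>C[N:6]([B:7](F)F)[CH2:3][CH2:5][C:9](C(F)F)=[CH2:4]`. C5-C3 forms, and C4-B7 breaks. As drawn, from left to right, this step is a transfer of the allyl group from boron to the imine carbon within the adduct of an allylborane with an imine, over a ring of six, giving an aminoborane.

What else changes between the two drawings? On the left, N6 carries a methyl group and a positive formal charge, and it is double-bonded to the methylene carbon C3. B7 is bonded to N6, carries a negative formal charge and two fluorines, and holds the methylene carbon C4. C4 is joined to C9, which bears the difluoromethyl group and a double bond to the methylene end C5. On the right, no formal charges are drawn. C9-C4 rises to a double bond, C5-C9 drops to a single bond, and N6-C3 drops to a single bond. The boron stays attached to N6 and keeps both fluorines.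

Where do the structures of this step come from? The saddle point and the minima on both sides were optimised at B3LYP-D3(BJ)/def2-SVP in the gas phase, and each other level here is a single point on those structures. At the saddle point the reacting atoms form a ring of six atoms with a boat shape: they lie roughly as in the boat form of cyclohexane, not as in its chair form.

Three other levels can be set on these structures. What does each do to the barrier, how high is the barrier at each, and what becomes of the reaction energy? As for the energies, unless something else is named, barriers are counted from the reactant at its lowest located minimum and given in electronic energy, in the gas phase, at B3LYP-D3(BJ)/def2-SVP.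

What does B3LYP-D3(BJ)/def2-TZVP do to this saddle point? From B3LYP-D3(BJ)/def2-SVP to B3LYP-D3(BJ)/def2-TZVP//B3LYP-D3(BJ)/def2-SVP the barrier, counted from the reactant at its lowest located minimum, rises by 2.3 kcal/mol; both barriers are in electronic energy in the gas phase.

And M06-2X/6-31G(d)? From B3LYP-D3(BJ)/def2-SVP to M06-2X/6-31G(d)//B3LYP-D3(BJ)/def2-SVP the barrier, counted from the reactant at its lowest located minimum, rises by 1.6 kcal/mol; both barriers are in electronic energy in the gas phase.

And M06-2X/6-311+G(d,p)? From B3LYP-D3(BJ)/def2-SVP to M06-2X/6-311+G(d,p)//B3LYP-D3(BJ)/def2-SVP the barrier, counted from the reactant at its lowest located minimum, rises by 4.5 kcal/mol; both barriers are in electronic energy in the gas phase.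

With the shifts settled, how high are the barriers themselves? The calculation starts from a 15.0 kcal/mol barrier in electronic energy above the reactant at its lowest located minimum at B3LYP-D3(BJ)/def2-SVP in the gas phase. Next stands a 17.3 kcal/mol barrier in electronic energy above the reactant at its lowest located minimum at B3LYP-D3(BJ)/def2-TZVP//B3LYP-D3(BJ)/def2-SVP in the gas phase. Then comes a 16.6 kcal/mol barrier in electronic energy above the reactant at its lowest located minimum at M06-2X/6-31G(d)//B3LYP-D3(BJ)/def2-SVP in the gas phase. The last of the four is a 19.5 kcal/mol barrier in electronic energy above the reactant at its lowest located minimum at M06-2X/6-311+G(d,p)//B3LYP-D3(BJ)/def2-SVP in the gas phase.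

Now the reaction energies, in the same order of levels. The series opens with a reaction energy that comes to -21.7 kcal/mol in electronic energy between the reactant and the product, each at its lowest located minimum at B3LYP-D3(BJ)/def2-SVP in the gas phase. Next stands a reaction energy that comes to -21.5 kcal/mol in electronic energy between the reactant and the product, each at its lowest located minimum at B3LYP-D3(BJ)/def2-TZVP//B3LYP-D3(BJ)/def2-SVP in the gas phase. Then comes a reaction energy that comes to -23.4 kcal/mol in electronic energy between the reactant and the product, each at its lowest located minimum at M06-2X/6-31G(d)//B3LYP-D3(BJ)/def2-SVP in the gas phase. The series ends with a reaction energy that comes to -21.1 kcal/mol in electronic energy between the reactant and the product, each at its lowest located minimum at M06-2X/6-311+G(d,p)//B3LYP-D3(BJ)/def2-SVP in the gas phase.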